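Which bonds have to be made and broken in `[H]/N=[C:7]1\[C-:4](C)[CH2:2][NH2+:5]1>>[H]/N=[C:7](\[C:4](C)=[CH2:2])[NH2:5]`, and how far does the barrier of this step depend on the method of calculation?

This step is classed by the bonds that change in it: a carbon-nitrogen bond breaks and a carbon-carbon single bond becomes a double bond; the other members are steps that start from one molecule, taken from a public data set and computed anew, that share this pattern. Of a structure only the changing bonds, and which of them have an atom in common, decide on membership; 10 non-hydrogen atoms is the largest member's size.

N5-C2 is the one bond that breaks, and C4-C2 rises to a double bond; no bond forms between atoms that were apart. The reactant `[H]/N=[C:7]1/[NH2+:5][CH2:2][C-:4]1C` is a single molecule built on a four-membered ring of C7, C4, C2 and N5. C7 lies between C4 and N5 and carries, outside the ring, an imine nitrogen with its hydrogen. C4 bears a methyl group and the formal negative charge, and it has no hydrogen. C2 is a methylene group joining C4 to N5. N5 is an ammonium nitrogen with two hydrogens and the formal positive charge. At the saddle point the reacting atoms form a ring of four atoms. The product `[H]/N=[C:7](/[NH2:5])[C:4](=[CH2:2])C` is open-chain and carries no formal charges. New in it is the double bond from C4 to C2, which makes C2 a terminal methylene and C4 a neutral alkene carbon bearing the methyl group and C7. N5 is now a neutral amino group on C7, beside the imine nitrogen.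

On geometries from B3LYP-D3(BJ)/def2-SVP throughout: electronic energies in the gas phase, with barriers from the minimum at the reactant end of the path. This step's barrier reads 16.3 kcal/mol at M06-2X/def2-TZVP and 15.3 kcal/mol at ωB97M-V/def2-TZVP, a move by -1.0 kcal/mol. Of its class 87 steps are computed alike: for them that move has a median of -0.9 kcal/mol, and eight of ten lie between -1.5 kcal/mol and -0.3 kcal/mol: this step lies inside that span. The rule to carry over to a next step of this class computed alike: barrier at M06-2X/def2-TZVP plus the class's median gives the barrier at ωB97M-V/def2-TZVP, within 0.6 kcal/mol for eight of ten or more of the steps counted. This step's own barriers, 16.3 kcal/mol at M06-2X/def2-TZVP and 15.3 kcal/mol at ωB97M-V/def2-TZVP, differ by 1.0 kcal/mol; once the median is added the distance is 0.1 kcal/mol (the sum: 15.4 kcal/mol): within the allowance. This step is one of the 87 steps counted.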